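How high is the barrier for this copper hydride step? To answer, begin with the drawing, start and end together: `[CuH:4]<-1<-2(<-[P](CCC[P]1(C)C)(C)C)<-[CH:2](=[CH2:1]2)COC[C@@H]1CN2[C@@](c3ccc(cc3)Cl)(O1)CCC2=O>>[Cu:4]<-1(<-[P](C)(C)CCC[P]1(C)C)[CH2:1][CH2:2]COC[C@@H]1CN2[C@](CCC2=O)(O1)c1ccc(cc1)Cl`. Arrows in the drawing mark atoms through which ligands lend electrons to the metal, and neighbouring carbons with arrows are held side-on as one unit. On the metal, Cu4 carries the hydrogen H4 and the alkene unit C1-C2, where C1 is a terminal methylene carbon. Cu4 also carries a chelate through its phosphorus atoms, each of which bears methyl groups, and the carbon chain between them completes a ring with the metal. The ligands of Cu4 at the start include bis(dimethylphosphino)propane. C2 also bears an ether chain that ends in a fused ring system of nitrogen and oxygen, with a lactam carbonyl and a chlorophenyl group on it. Now for the atoms that move. As drawn, C2-H4 forms while Cu4-H4 and Cu4-C2 break. The drawn product is an alkyl copper complex that keeps its chelate ring and the whole side chain. As drawn, the step is an insertion of an alkene into a copper-hydrogen bond that leaves copper on the end carbon.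

The drawing leaves some matters open. Which way does the alkene add across the copper hydride? The direction of addition was fixed by the drawing and not found by the calculation, and the direction that puts Cu4 on C2 is not covered here. The origin of energies and geometries is OrbMol v2 (a neural network potential); the potential was trained to reproduce ωB97M-V/def2-TZVPD, and a small network, taught at that level on copper hydride insertions that leave copper on the inner carbon and on like steps at other metals, but on none that leave copper on the end carbon, corrected both geometries and energies. Does the hydride attack some other group of the molecule before the alkene? Whether the hydride would take another group of the molecule first was not examined. Which spin state applies? All three points were computed with paired spins, as a singlet.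

Next comes the shape at the three points. How do the breaking bonds at the metal respond? In the reactant form Cu4-H4 is 1.58 Å, at the transition state 1.62 Å. In the reactant form Cu4-C2 is 2.13 Å, at the transition state 2.10 Å. What length does the forming bond take? At the saddle point C2-H4 is 1.63 Å. What becomes of the alkene unit itself? C2-C1 is 1.37 Å in the reactant form and 1.43 Å at the transition state. And what of the product form? Bond lengths at the end are not given, as too few were checked.

The energies complete the answer. Gas-phase electronic energy is meant, counted from the starting minimum. The path from the start crosses a saddle point 12.8 kcal/mol above the start. The barrier belongs to one starting conformer. Where does the step finish? The second minimum sits 11.6 kcal/mol below the first, with a return barrier of 24.4 kcal/mol. One last point belongs to any reading of these values. Electronic energies include no zero-point energy, and a hydrogen moves in this step.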